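The furan ring of `C[c:3]1[cH:7][cH:2][c:9](C)o1` carries a methyl group on C3 and another on C9, the two carbons beside the ring oxygen, while C2 and C7 each carry a hydrogen. The aldehyde `[O:4]=[CH:5]CF` has a fluoromethyl group on its carbonyl carbon C5, and O4 is its oxygen. Written out with labels, the change is `C[c:3]1o[c:9](C)[cH:2][cH:7]1.FC[CH:5]=[O:4]>>C[C@:3]12O[C@:9](C)([CH:2]=[CH:7]1)[O:4][C@@H:5]2CF`.

The step drawn here, read from left to right, is a hetero-Diels-Alder reaction of a diene with a heterodienophile.

Two bonds form: C3-C5 and C9-O4. C5-O4 drops to a single bond, C3-C7 and C2-C9 drop to single bonds, and C7-C2 rises to a double bond. The saddle point is endo, with the reacting atoms in a ring of six atoms.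

The forecaster reasoned that the furan ring would have to give up its special ring stabilisation. It thought that a carbonyl should be a poor partner because of its strong, polarised pi bond. The forecaster expected the methyl groups to help the carbon-carbon bond along, and it expected the fluoromethyl group to make C5 a better acceptor. The forecaster judged that the costs would outweigh that help. The forecaster reasoned that two sigma bonds would replace two pi bonds. It expected the strong carbonyl pi bond and the lost ring stabilisation to eat into that gain. It expected a reaction that ends downhill.

To put a figure on the climb, a convention is needed. What follows is electronic energy at ωB97M-V/def2-TZVP on geometries from B3LYP-D3(BJ)/def2-SVP in the gas phase, with each barrier counted from the separated molecules, wherever nothing else is named.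

The calculation finds a barrier of 17.0 kcal/mol at ωB97M-V/def2-TZVP//B3LYP-D3(BJ)/def2-SVP in the gas phase, in electronic energy, above the separated molecules. The blind forecast of 29.0 kcal/mol for the barrier in electronic energy above the separated molecules at ωB97M-V/def2-TZVP//B3LYP-D3(BJ)/def2-SVP in the gas phase proved 12.0 kcal/mol too high.

A barrier needs a zero, and the separated molecules are one choice. A second starting point gives a barrier of 22.4 kcal/mol at ωB97M-V/def2-TZVP//B3LYP-D3(BJ)/def2-SVP in the gas phase, in electronic energy, above the complex of the two partners. Counted from the complex of the two partners the barrier in electronic energy at B3LYP-D3(BJ)/def2-SVP in the gas phase is 8.0 kcal/mol higher than counted from the separated molecules. Keep basis-set superposition in mind: with a double-zeta basis, partners that sit close use each other's basis functions, so the complex and the saddle point both come out a few kcal/mol too low relative to the separated molecules.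

Now keep the structures and change the method. One set of structures, the saddle point and the minima on both sides as optimised at B3LYP-D3(BJ)/def2-SVP, gives a barrier in electronic energy above the separated molecules in the gas phase of 14.7 kcal/mol at B3LYP-D3(BJ)/def2-SVP, 14.3 kcal/mol at M06-2X/6-31G(d), 16.2 kcal/mol at ωB97X-D/def2-SVP, 20.5 kcal/mol at ωB97X-D/def2-TZVP and 17.0 kcal/mol at ωB97M-V/def2-TZVP.

Each of these can be set against the method that made the geometries. To begin with, from B3LYP-D3(BJ)/def2-SVP to M06-2X/6-31G(d)//B3LYP-D3(BJ)/def2-SVP the barrier, counted from the separated molecules, moves by 0.4 kcal/mol: the two values count as about the same; both barriers are in electronic energy in the gas phase. Next in the row, from B3LYP-D3(BJ)/def2-SVP to ωB97X-D/def2-SVP//B3LYP-D3(BJ)/def2-SVP the barrier, counted from the separated molecules, rises by 1.5 kcal/mol; both barriers are in electronic energy in the gas phase. The final comparison of this kind runs as follows: from B3LYP-D3(BJ)/def2-SVP to ωB97X-D/def2-TZVP//B3LYP-D3(BJ)/def2-SVP the barrier, counted from the separated molecules, rises by 5.8 kcal/mol; both barriers are in electronic energy in the gas phase.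

Solvent comes in last, with two continuum models for each of two solvents. Going from the gas phase to a conductor-like polarizable continuum model of toluene at B3LYP-D3(BJ)/def2-SVP, in electronic energy, moves the barrier, counted from the separated molecules, by 0.5 kcal/mol: the two values count as about the same. Going from the gas phase to the SMD (solvation model based on density) continuum model of toluene at B3LYP-D3(BJ)/def2-SVP, in electronic energy, raises the barrier, counted from the separated molecules, by 1.3 kcal/mol. Turning to the second solvent, going from the gas phase to a conductor-like polarizable continuum model of acetonitrile at B3LYP-D3(BJ)/def2-SVP, in electronic energy, moves the barrier, counted from the separated molecules, by 0.9 kcal/mol: the two values count as about the same. Going from the gas phase to the SMD (solvation model based on density) continuum model of acetonitrile at B3LYP-D3(BJ)/def2-SVP, in electronic energy, raises the barrier, counted from the separated molecules, by 1.5 kcal/mol.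

That leaves the question of where the step leads, and a chemist wants to know what the bicyclic product costs or pays.

The path closes on a reaction energy of 1.2 kcal/mol at ωB97M-V/def2-TZVP//B3LYP-D3(BJ)/def2-SVP in the gas phase, in electronic energy, between the minima at the two ends of the path. The geometry method reports a reaction energy of 7.6 kcal/mol at B3LYP-D3(BJ)/def2-SVP in the gas phase, in electronic energy, between the minima at the two ends of the path. The last figure is a reaction energy of -4.2 kcal/mol at ωB97M-V/def2-TZVP//B3LYP-D3(BJ)/def2-SVP in the gas phase, in electronic energy, between the separate, relaxed molecules of the two sides. The blind forecast of -6.0 kcal/mol for the reaction energy in electronic energy between the separate, relaxed molecules of the two sides at ωB97M-V/def2-TZVP//B3LYP-D3(BJ)/def2-SVP in the gas phase proved 1.8 kcal/mol too low, which counts as a hit.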